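In the diene `[CH2:5]=[CH:9]/[CH:8]=[CH:6]/C1CC1` a cyclopropyl ring sits on C6, while the other terminus, C5, is an unsubstituted methylene end. In the partner `O=C1[CH:1]=[CH:2]C(=O)O1` each of the carbons C1 and C2 bears a carbonyl group of the five-membered anhydride ring. The labelled reaction is `C1CC1/[CH:6]=[CH:8]/[CH:9]=[CH2:5].O=C1OC(=O)[CH:2]=[CH:1]1>>O=C1OC(=O)[C@@H:2]2[C@H:6](C3CC3)[CH:8]=[CH:9][CH2:5][C@H:1]12`. Two bonds form, C5-C1 and C6-C2. C9-C8 rises to a double bond, whereas C5-C9, C8-C6 and C1-C2 each drop to a single bond. The reacting atoms form a ring of six atoms at the endo transition state.

The forecaster reasoned that the two carbonyl groups make the anhydride a strong acceptor, so that the diene should act as the donor. It reasoned that the cyclopropyl group should help as a donor, but that the cost of bringing the substituted end C6 up to C2 should cancel part of this help. The barrier was therefore expected to lie somewhat under that of the unsubstituted diene. The forecaster argued that trading two pi bonds for two sigma bonds should release much energy, and that the substituent beside the ring fusion should take a little of it back.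

As a convention, energies are given in electronic energy at ωB97M-V/def2-TZVP//B3LYP-D3(BJ)/def2-SVP in the gas phase, unless something else is named, and a barrier is counted from the separated molecules. The saddle point lies at a 10.4 kcal/mol barrier in electronic energy above the separated molecules at ωB97M-V/def2-TZVP//B3LYP-D3(BJ)/def2-SVP in the gas phase. On the height of this climb, the blind forecast of 14.5 kcal/mol for the barrier in electronic energy above the separated molecules at ωB97M-V/def2-TZVP//B3LYP-D3(BJ)/def2-SVP in the gas phase lies 4.1 kcal/mol over the calculated value. The product side closes with a -44.6 kcal/mol reaction energy in electronic energy between the separate, relaxed molecules of the two sides at ωB97M-V/def2-TZVP//B3LYP-D3(BJ)/def2-SVP in the gas phase. The blind forecast of -40.0 kcal/mol for the reaction energy in electronic energy between the separate, relaxed molecules of the two sides at ωB97M-V/def2-TZVP//B3LYP-D3(BJ)/def2-SVP in the gas phase lies 4.6 kcal/mol over the calculated value.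

The same saddle point carries other numbers once the kind of energy changes. With vibrations in their ground states included, the result is a 12.2 kcal/mol barrier in electronic energy with zero-point energy above the separated molecules at ωB97M-V/def2-TZVP//B3LYP-D3(BJ)/def2-SVP in the gas phase. The thermal terms lead to an 11.4 kcal/mol barrier in enthalpy above the separated molecules at ωB97M-V/def2-TZVP//B3LYP-D3(BJ)/def2-SVP in the gas phase. Next in the series comes a 25.5 kcal/mol barrier in free energy (harmonic, 1 atm) above the separated molecules at ωB97M-V/def2-TZVP//B3LYP-D3(BJ)/def2-SVP in the gas phase. In the treatment of low modes after Grimme, the entropy of each vibration lies between that of a harmonic oscillator and that of a free rotor, closer to the rotor the softer the vibration, while zero-point energy and enthalpy stay harmonic. This treatment yields a 26.1 kcal/mol barrier in free energy (low modes after Grimme, 1 atm) above the separated molecules at ωB97M-V/def2-TZVP//B3LYP-D3(BJ)/def2-SVP in the gas phase. Changing the standard state as well gives a 24.2 kcal/mol barrier in free energy (low modes after Grimme, 1 M) above the separated molecules at ωB97M-V/def2-TZVP//B3LYP-D3(BJ)/def2-SVP in the gas phase.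

The remaining choice is the starting point of the count. The two molecules form a complex, and from it the calculation finds a 14.5 kcal/mol barrier in electronic energy above the complex of the two partners at ωB97M-V/def2-TZVP//B3LYP-D3(BJ)/def2-SVP in the gas phase. The corresponding free-energy figure is a 17.9 kcal/mol barrier in free energy (harmonic, 1 atm) above the complex of the two partners at ωB97M-V/def2-TZVP//B3LYP-D3(BJ)/def2-SVP in the gas phase. At the level of the geometry, counted from the complex of the two partners the barrier in electronic energy at B3LYP-D3(BJ)/def2-SVP in the gas phase is 7.0 kcal/mol higher than counted from the separated molecules. The depth of the complex is no sharp number here: in a double-zeta basis close partners borrow each other's basis functions, and that lowers both the complex and the transition state by a few kcal/mol against the separated molecules.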